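In `C[C@H:1](c1ccc(Cl)cc1)/[CH:4]=[CH:9]\[CH:6]=[CH2:3]>>C/[C:1](c1ccc(Cl)cc1)=[CH:4]/[CH:9]=[CH:6]\[CH3:3]`, the bond to be made is H1-C3 and the bond to be broken is H1-C1. As drawn, from left to right, this step is a [1,5]-sigmatropic hydrogen shift.

What is the reactant? It is an open-chain diene carrying one benzene ring, and that ring bears a chlorine para to the chain. The chain has six carbons: it runs from the methyl group on C1 through C1, C4, C9 and C6 to the terminal methylene carbon C3. Double bonds join C4 to C9 and C6 to C3, and a single bond joins C9 to C6. The double bond between C4 and C9 is drawn cis, with C1 and C6 on one side of it.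

What sits at the reacting atoms? C1 is a saturated stereocentre, and its four substituents are H1, a methyl group, the para-chlorophenyl ring and C4. At the other end of the diene, C3 bears two hydrogens and no substituent. C4, C9 and C6 each bear one hydrogen.

What becomes of the carbon skeleton when H1 leaves C1 for C3? C1-C4 rises to a double bond, and C9-C6 rises to a double bond. C4-C9 drops to a single bond, and C6-C3 drops to a single bond.

What is new in the product, `[CH3:3]/[CH:6]=[CH:9]\[CH:4]=[C:1](\C)c1ccc(Cl)cc1`? C1 is now a doubly bonded carbon holding the methyl group and the para-chlorophenyl ring, and its stereocentre is gone. That ring is drawn cis to C9. C3 is now a methyl group that holds the former H1. The new double bond between C9 and C6 is drawn cis.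

On geometries from B3LYP-D3(BJ)/def2-SVP throughout: electronic energies in the gas phase, with barriers from the reactant at its lowest located minimum. This step's barrier reads 37.7 kcal/mol at M06-2X/def2-TZVP and 37.8 kcal/mol at ωB97M-V/def2-TZVP, a move by +0.1 kcal/mol. Eight of ten of the 502 steps of its class computed alike show a move between -0.4 kcal/mol and +1.0 kcal/mol, with a median of +0.2 kcal/mol: this step lies inside that span. The class's median move, +0.2 kcal/mol, is small: what counts on a next step of this class computed alike is the allowance: the barrier at M06-2X/def2-TZVP with the median added came within 0.8 kcal/mol of the barrier at ωB97M-V/def2-TZVP in eight of ten or more of these steps. For this step the sum is 37.9 kcal/mol and the barrier at ωB97M-V/def2-TZVP 37.8 kcal/mol: 0.1 kcal/mol apart, within the allowance.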